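I start at the reactant end of the path, where no bond has started to change. The reaction as drawn is `O=C1CC/[N+:6](=[CH:9]/c2ccc(Br)cc2)[N-:7]1.[CH2:2]=[O:3]>>O=C1CC[N:6]2[C@@H:9](c3ccc(Br)cc3)[O:3][CH2:2][N:7]12`. I read the left side. One partner carries a five-membered ring. That ring holds a carbonyl carbon, two methylene carbons, N6 and N7. N7 bears the formal negative charge and is bonded to the carbonyl carbon. N6 bears the formal positive charge and a double bond to C9. C9 carries one hydrogen and a para-bromophenyl group. The other partner is formaldehyde: C2 carries two hydrogens and is double-bonded to O3.

Now the right side. The product drawn there has two five-membered rings. The new ring runs through N6, C9, O3, C2 and N7, and it shares both nitrogens with the old ring. The formal charges are gone. The carbonyl group and the two methylene carbons of the old ring are drawn alike on both sides.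

So I can name the changes. C9 and N7 are the two ends of the three-atom unit C9, N6, N7. C2 and O3 are the two ends of the carbonyl group of formaldehyde. Two bonds form: C9-O3 and N7-C2. C9-N6 drops to a single bond. O3-C2 drops to a single bond.

The step drawn here, read from left to right, is a 1,3-dipolar cycloaddition of an azomethine imine to a carbonyl group.

Next I fix my terms. Here the level is B3LYP-D3(BJ)/def2-SVP in the gas phase, energies are told in electronic energy and a barrier is measured from the complex of the two partners, save where something else is named. For the bonds, the bond orders are of Wiberg's kind, in the IAO basis.

I look at C9 and O3, then at N7 and C2, on the climb. 51% of the way along the stretch of the path in which the bonds change, the electronic energy at B3LYP-D3(BJ)/def2-SVP in the gas phase lies 13.8 kcal/mol above the complex of the two partners; C9-O3 measures 2.10 Å (bond order 0.25), N7-C2 measures 1.87 Å (0.51).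

Where does the transition state lie? The transition state is reached at 55% of the stretch of the path in which the bonds change.

How far has the bond making come there, counted in bond order? The two forming bonds have made 43% of their change in bond order at the transition state, on average: by that measure (under 40% early, over 60% late) it is central; where it lies on the way, in per cent of the stretch, is another measure.

How high is that transition state? The calculation gives a 14.0 kcal/mol barrier at B3LYP-D3(BJ)/def2-SVP in the gas phase, in electronic energy, above the complex of the two partners. Beside it stands a 12.3 kcal/mol barrier at ωB97M-V/def2-TZVP//B3LYP-D3(BJ)/def2-SVP in the gas phase, in electronic energy, above the complex of the two partners.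

The path has a single stage.

I go on to the far side of the saddle point and return to C9, O3, N7 and C2. 97% of the way along the stretch of the path in which the bonds change, the electronic energy at B3LYP-D3(BJ)/def2-SVP in the gas phase lies 5.5 kcal/mol below the complex of the two partners; C9-O3 measures 1.49 Å (bond order 0.87), N7-C2 measures 1.51 Å (0.92). From the point at 97% of that stretch the energy has 6.9 kcal/mol yet to fall to the minimum at the product end of the path. The calculation gives a -12.4 kcal/mol reaction energy at B3LYP-D3(BJ)/def2-SVP in the gas phase, in electronic energy, between the minima at the two ends of the path. B3LYP-D3(BJ)/def2-SVP puts this step's reaction energy too high: on the same geometries ωB97M-V/def2-TZVP gives -20.8 kcal/mol.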